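`COC(=O)O[C:9]1=[C:3](OC)[CH2:7][N:1]=[N:4][CH2:5]1>>COC(=O)O[C:9]([C:3](OC)=[CH2:7])=[CH2:5].[N:1]#[N:4]`

`CCC(=O)[C:9]1=[C:3](OC)[CH2:7][N:1]=[N:4][CH2:5]1>>CCC(=O)[C:9]([C:3](OC)=[CH2:7])=[CH2:5].[N:1]#[N:4]`

Taken from left to right as drawn, the one reaction is a retro-Diels-Alder loss of dinitrogen from a 3,6-dihydropyridazine to a diene and so is the other.

Both left-hand sides share one six-membered ring, read around as C9, C3, C7, N1, N4, C5, with a methoxy group on C3, a double bond between C9 and C3, and a double bond between N1 and N4. Both right-hand sides hold dinitrogen as a separate molecule beside an open-chain diene. Two bonds break in each reaction: C7-N1 and C5-N4. On the right-hand side, N1 and N4 are bonded to no carbon atom, and N4-N1 rises to a triple bond. C7-C3 and C9-C5 rise to double bonds, with C7 and C5 as methylene ends, and C3-C9 drops to a single bond. The one group that is changed stands on C9: the methoxycarbonyloxy member carries the methoxycarbonyloxy group there, bonded through an oxygen atom, and the propanoyl member carries the propanoyl group, bonded through its carbonyl carbon. C9 is itself an atom whose bonds change; it is next to C5, which holds the breaking C5-N4 bond, and C7-N1 lies further off, beyond C3. On the right-hand side the group stands on C9 as an inner carbon of the diene, double-bonded to C5 and singly bonded to C3.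

Gas phase and electronic energy are common to the four reaction energies; reactants and products keep the structures optimised at B3LYP-D3(BJ)/def2-SVP, at whichever level their energy is computed; lower means further towards the negative; at 1.0 kcal/mol or less apart, two reaction energies are too close to call; a reaction energy is, for both members, the difference between the separate, relaxed molecules of the two sides, left-hand side subtracted from right-hand side. For the reaction energy at M06-2X/def2-TZVP the calculation returns -41.2 kcal/mol for the methoxycarbonyloxy member and -36.6 kcal/mol for the propanoyl member: a difference of 4.6 kcal/mol, and the methoxycarbonyloxy member lies lower. At ωB97M-V/def2-TZVP, -39.6 kcal/mol is computed as the reaction energy of the methoxycarbonyloxy member, -36.3 kcal/mol as that of the propanoyl member; the difference comes to 3.3 kcal/mol, and the lower value belongs to the methoxycarbonyloxy member. The difference, the propanoyl member's reaction energy less the methoxycarbonyloxy member's, is what a formal exchange would cost or give: the propanoyl member's reaction forwards together with the methoxycarbonyloxy member's backwards. As the level changes, the methoxycarbonyloxy member's reaction energy shifts by +1.6 kcal/mol, the propanoyl member's by +0.3 kcal/mol; the difference reads +4.6 kcal/mol at M06-2X/def2-TZVP and +3.3 kcal/mol at ωB97M-V/def2-TZVP and so changes by 1.3 kcal/mol. In this class, where 315 pairs of 253 reactions are counted, signs aside, the median is 1.2 kcal/mol for a reaction energy's shift and 0.3 kcal/mol for a difference's change, and 0.6 kcal/mol bounds the change in eight pairs out of ten; for the 227 pairs that can be ranked at M06-2X/def2-TZVP, the ranking at ωB97M-V/def2-TZVP is the same in 211, reversed in none and too close to call in 16; this pair is part of that count. For a pair of the class that was not counted, take the difference as it stands at M06-2X/def2-TZVP and use that value at ωB97M-V/def2-TZVP: eight pairs out of ten stay within 0.6 kcal/mol; in 211 of the 227 ranked pairs the lower member stays the same; one reaction energy alone shifts by 1.2 kcal/mol in the median, at least double the 0.3 kcal/mol of a difference; what is measured is the change of level, not the error of either level. In this pair the difference changes by 1.3 kcal/mol, outside the rule's 0.6 kcal/mol; and the methoxycarbonyloxy member keeps the lower reaction energy from M06-2X/def2-TZVP to ωB97M-V/def2-TZVP.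

How often such an estimate holds was counted on some computed cases of the class; for further cases it may hold less often.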